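`CC(=O)OC[C:7]1=[CH:4][CH:1]=[CH:2][C:3](C)(C)[S:8]1`

The bond that has to break is S8-C3, and no bond has to be made between atoms that stand apart: `CC(=O)OC[C:7]1=[CH:4][CH:1]=[CH:2][C:3](C)(C)[S:8]1>>CC(=O)OC[C:7](/[CH:4]=[CH:1]\[CH:2]=[C:3](C)C)=[S:8]`. As drawn, from left to right, this step is a six-electron ring opening of a 2H-thiopyran, in which the bond from sulfur to the saturated ring carbon breaks, to an open-chain thiocarbonyl compound with a cis middle double bond. The reactant is a six-membered ring of five carbons and one sulfur, in which S8 links C3 and C7. C3 is the saturated ring carbon and carries two methyl groups. C7 carries a methylene group whose oxygen belongs to an acetate ester, and a double bond joins C7 to C4. A single bond joins C4 to C1, a double bond joins C1 to C2, and a single bond joins C2 to C3; C4, C1 and C2 each carry one hydrogen. With S8-C3 lost, the ring opens to a chain running from S8 through C7, C4, C1 and C2 to C3. S8-C7, C1-C4 and C3-C2 each rise to a double bond, while C4-C7 and C2-C1 each drop to a single bond. C7 now bears a terminal sulfur as a thiocarbonyl group, and C3 is an alkene carbon bearing the two methyl groups. Electronic energies in the gas phase, barriers from the reactant at its lowest located minimum; both levels on geometries from B3LYP-D3(BJ)/def2-SVP. +1.4 kcal/mol: by so much this step's barrier moves from B3LYP/def2-SVP, 23.1 kcal/mol, to B3LYP-D3(BJ)/def2-SVP, 24.5 kcal/mol. Computed alike, 290 steps of its class show a median move of +0.1 kcal/mol; eight of ten of those steps lie between -0.1 kcal/mol and +0.5 kcal/mol: this step lies over the upper end of that span. The class's median move, +0.1 kcal/mol, is slight, and the allowance is what counts; for a next step computed alike expect the barrier at B3LYP-D3(BJ)/def2-SVP within 0.4 kcal/mol of its barrier at B3LYP/def2-SVP plus the class's median: for eight of ten or more of the counted steps the allowance was enough. Left as they are, this step's two barriers are 1.4 kcal/mol apart; with the median added the sum reads 23.2 kcal/mol and misses by 1.3 kcal/mol: outside the allowance. This step belongs to the 290 steps counted. On the same geometries the more reliable ωB97M-V/def2-TZVP gives this step a barrier of 32.4 kcal/mol.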